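I look at the drawn step first: `c1(C)n2c(SC[CH:3]=[CH2:4])nncc2cn1.C1CCCC(C1)[C:2]#[N+:6][O-:1]>>c1nnc(n2c1cnc2C)SC[C@@H:3]1[O:1][N:6]=[C:2]([CH2:4]1)C1CCCCC1`. I read the left side before anything else. The substrate carries a fused bicyclic ring, and a sulfur on that ring bears a short chain ending in an alkene. The alkene is terminal: C4 is its methylene end, and C3 carries the chain to sulfur. The cyclohexyl nitrile oxide runs C2, N6, O1, with the cyclohexyl ring on C2. Now the right side. The product has a new five-membered ring. C4-C2 forms. C3-O1 forms. In the product C2 and N6 share a double bond, and C4-C3 has dropped from a double to a single bond. As drawn, the step is a cycloaddition of a nitrile oxide to a terminal alkene.

Now the forecast, before any number. The forecaster saw the drawings, the bonds that change, the method and what was asked, but no number. The forecaster expected the alkene to behave as an ordinary terminal olefin with little electronic activation. It reasoned that the sulfur and the methylene would separate the alkene from the fused ring. The forecaster thought the main cost would be bending the nearly linear dipole and distorting the alkene. It expected orbital overlap to repay that cost only in part. The forecaster also reasoned that the polar fused ring could bind the dipole through contacts between the partners. It expected the loss of some of that binding at the saddle point to raise the barrier slightly.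

Then the two new bonds. The forecaster reasoned that C4-C2 would run ahead of C3-O1. It argued that C2 and the unsubstituted terminus C4 should overlap well. It expected C3-O1 to lag because of the substituent on C3 and because oxygen should bond at a longer separation.

I turn to the calculation now. Coordinates and energies were computed with a neural network potential, OrbMol v2. The potential imitates ωB97M-V/def2-TZVPD. Geometries and energies both include a correction from a small network trained on like steps at the potential's target DFT level. Energies are gas-phase electronic energy, measured from the complex of both partners.

The height comes before the geometry. The climb comes out as a barrier of 17.3 kcal/mol. The blind guess of 16.0 kcal/mol for the barrier lay 1.3 kcal/mol too low. The step as a whole comes to an energy of reaction of -45.0 kcal/mol, from the first minimum to the last. The start is one located arrangement of the partners, in one conformer, which need not be the lowest.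

Next I want the bonds themselves. Bond orders (Wiberg) and charges were taken from GFN2-xTB. For the two new bonds I read a C4-C2 bond order of 0.27 in the transition structure and a C3-O1 bond order of 0.18. For the alkene and the dipole I note a C4-C3 bond order of 1.69, a C2-N6 bond order of 2.11 and an N6-O1 bond order of 1.36.

Now the distances. I fix two reference values: C4-C2 at 1.51 Å in the path's last minimum and C3-O1 at 1.44 Å at the path's end. The carbon-carbon bond comes next, and the structure has C4-C2 of length 2.16 Å at the saddle point. The forecast of 2.23 Å for C4-C2 turned out 0.07 Å too long. The carbon-oxygen bond remains, and the same structure has C3-O1 measuring 2.31 Å at the transition state. The guess of 2.40 Å for C3-O1 lay 0.09 Å too long.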